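The reactant, `c1coc([C:9]2=[CH:2][CH2:5]O[CH2:7]2)c1`, holds a five-membered ring of four carbons and one oxygen, and it carries a furan ring as a substituent. That furan ring sits on C9. C9 is joined by a double bond to C2, which bears one hydrogen. The two remaining ring carbons are saturated: C5 is bonded to C2, C7 is bonded to C9, and the ring oxygen bridges C5 and C7. Each of these two carbons holds two hydrogens, and one on each is named here after its carbon, H5 on C5 and H7 on C7. The ring oxygen is therefore a direct neighbour of both carbons that give up a hydrogen. The furan ring hangs on the carbon next to C7, whereas C5 lies next to C2, which has no substituent. None of the atoms of the attached furan ring carries a label in the reaction, and none of its bonds stands among those that change.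

The drawn products are `c1coc(-[c:9]2[cH:2][cH:5]o[cH:7]2)c1`, in which the reacting ring has become a second furan ring, and a free hydrogen molecule, `[H][H]`. Two bonds break, H7-C7 and C5-H5, and H7-H5 forms as a new bond. Inside the ring, C7-C9 rises to a double bond, C2-C5 rises to a double bond, and C9-C2 drops to a single bond.

As drawn, from left to right, this step is a loss of dihydrogen from a five-membered ring (a 1,4-elimination across the ring).

From these structures one would expect a concerted motion across the double bond. The forecaster reasoned that both carbon-hydrogen bonds would stretch as the double bond shifted. It expected a single continuous stage along the path. The forecaster judged the two breaking bonds to lie in chemically similar positions. It expected the two of them and the new hydrogen-hydrogen bond to change in step. The forecaster reasoned that the gain from the new ring would be offset by the cost of forming the hydrogen molecule. The transition state should then lie near the middle of the path. The forecaster argued that the barrier should be high, since the two hydrogens would have to be squeezed together before the ring gained its stabilization.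

For the path that now follows, energies are given in electronic energy at B3LYP-D3(BJ)/def2-SVP in the gas phase, unless something else is named, and a barrier is counted from the minimum at the reactant end of the path. The bond orders are of Wiberg's kind, in the IAO basis. The bonds to watch are H7-C7, C5-H5 and H7-H5. Where do these atoms stand at the opening of the stretch in which the bonds change? 1% into the stretch of the path in which the bonds change, the electronic energy at B3LYP-D3(BJ)/def2-SVP in the gas phase stands at 22.0 kcal/mol above the minimum at the reactant end of the path; H7-H5 is 1.66 Å long (bond order 0.04), H7-C7 is 1.16 Å long (0.87), C5-H5 is 1.17 Å long (0.87).

Where does the transition state lie? The transition state lies at 38% of the stretch of the path in which the bonds change. The blind forecast that the transition state would be central holds: judged by how far the bond changes have come, the transition state is central.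

What does it cost to reach that point? The calculation gives the climb a barrier in electronic energy above the minimum at the reactant end of the path at B3LYP-D3(BJ)/def2-SVP in the gas phase that comes to 51.3 kcal/mol. Beside it stands a barrier in electronic energy above the minimum at the reactant end of the path at ωB97M-V/def2-TZVP//B3LYP-D3(BJ)/def2-SVP in the gas phase that comes to 54.0 kcal/mol. On the height of the climb, the blind forecast of 56.0 kcal/mol for the barrier in electronic energy above the minimum at the reactant end of the path at B3LYP-D3(BJ)/def2-SVP in the gas phase came out 4.7 kcal/mol too high.

Do C5-H5 and H7-C7 change one after the other or as a pair? Along the path C5-H5 and H7-C7 change together. The progress of each bond can be followed along the same stretch. C5-H5 reaches half of its change at 37% of the stretch of the path in which the bonds change, and H7-C7 reaches half of its change at 38% of that stretch. At the transition state, C5-H5 and H7-C7 are about equally far along. The bond between the two hydrogens has its own mark on that stretch. H7-H5 reaches half of its change at 42% of the stretch of the path in which the bonds change.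

In which sequence do all these changes run? The blind forecast that the two bonds would change together along the path is left without a verdict here. And what is the shape of the path as a whole? The forecast that the path would run in one stage holds: along the path the bonds change in one stage.

The remaining view of these bonds comes close to the far edge of the stretch. 98% into the stretch of the path in which the bonds change, the electronic energy at B3LYP-D3(BJ)/def2-SVP in the gas phase stands at 24.1 kcal/mol above the minimum at the reactant end of the path; H7-H5 is 0.77 Å long (bond order 0.93), H7-C7 is 2.10 Å long (0.05), C5-H5 is 2.13 Å long (0.04). At 98% of that stretch the path is not yet at its end: the energy there lies 11.6 kcal/mol above the minimum at the product end of the path. The calculation assigns the step a 12.5 kcal/mol reaction energy in electronic energy between the minima at the two ends of the path at B3LYP-D3(BJ)/def2-SVP in the gas phase.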